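`C[C:6]#[N+:8][S-:7].CO[C@@H](C)[CH:3]=[O:2]`

Methyl on C6 of the nitrile sulfide, and next to the aldehyde carbon C3 a stereocentre bearing a methoxy group, a methyl group and a hydrogen: those are the neighbours of the reacting atoms in `C[C:6]#[N+:8][S-:7].CO[C@@H](C)[CH:3]=[O:2]>>CO[C@@H](C)[C@@H:3]1[C:6](C)=[N:8][S:7][O:2]1`. As drawn, from left to right, this step is a 1,3-dipolar cycloaddition of a nitrile sulfide to a carbonyl group. This way round is one of two ways in which these two partners could add; calculation alone does not settle which way such partners take in an experiment.

The nitrile sulfide `C[C:6]#[N+:8][S-:7]` is a chain of three atoms, C6, N8 and S7, drawn with a triple bond C6-N8, a formal plus on N8 and a formal minus on S7. The aldehyde `CO[C@@H](C)[CH:3]=[O:2]` brings C3, which bears one hydrogen, and O2, double-bonded to C3. Two bonds form: C6-C3 joins carbon to carbon, and S7-O2 joins the sulfur end of the nitrile sulfide to the carbonyl oxygen. C3-O2 drops to a single bond, and C6-N8 is a double bond in the product `CO[C@@H](C)[C@H:3]1[O:2][S:7][N:8]=[C:6]1C`, which is drawn with zero formal charges and has a ring of five atoms. C3 in the product has four different neighbours, namely hydrogen, O2, C6 and the methoxy-bearing carbon, and the drawing gives it a defined configuration.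

No structure was relaxed in a solvent model: each such model acts on the gas-phase geometries as they are; barriers are told in electronic energy, at B3LYP-D3(BJ)/def2-SVP; the zero of every barrier is the separated molecules. This step's barrier stands at 9.5 kcal/mol in the gas phase and at 12.4 kcal/mol in a conductor-like polarizable continuum model of toluene; that makes a shift of +2.9 kcal/mol. Taking the 52 counted steps of the class together, a median shift of +1.9 kcal/mol is found, and a span of +1.2 kcal/mol to +2.7 kcal/mol for eight of ten; this step does not belong to those counted and lies above that span; most steps that come with a remark of their own, like the one given above, were kept out of such counts. Should a further step of the class come up, the barrier in the gas phase plus 1.9 kcal/mol serves as the estimate of the one in the conductor-like model of toluene, the margin being 0.8 kcal/mol, the farthest that the span runs from its median; the margin tells how well the one medium's barrier can stand in for the other's, nothing on the continuum model's accuracy. With this step's own numbers the rule reads 9.5 kcal/mol plus 1.9 kcal/mol, or 11.4 kcal/mol; in the conductor-like model of toluene the calculation finds 12.4 kcal/mol, and that leaves 1.0 kcal/mol, outside the margin; with nothing added the gap would be 2.9 kcal/mol.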